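The question is which bonds change in this step, how long they are at the transition state, and how high its barrier is.

The step as drawn is `Fc1c(ccc(c1)N1C(=O)O[C@H](C1)CNC(C)=O)-c1ccc(c([c:3]1)OC[CH:8]=[CH2:4])C#N>>O1[C@@H](CNC(=O)C)CN(c2cc(F)c(-c3[c:3]4[C@H:8]([CH2:4])COc4c(cc3)C#N)cc2)C1=O`. C3 is the aryl carbon that carries the radical. One of its ring neighbours bears the ether oxygen, and the other bears the second aryl ring, the one with the fluorine. The cyano group stands on the next ring carbon beyond the oxygen-bearing one. The oxygen carries a methylene group, and that methylene is bonded to C8, the inner carbon of the alkene. C4 is the terminal methylene carbon of the same alkene.

What happens here is an attack of an aryl radical on an allyl group that makes a five-membered ring.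

The new bond is C8-C3. C4-C8 falls to a single bond, and in the product the radical stands on C4, outside the new ring. Two questions on the geometry are open. How long is C8-C3 in the transition structure? And how far does C4-C8 stand there from its double-bond length?

The alkene unit has C4-C8 of length 1.32 Å at the path's start. The reacting carbons have C8-C3 measuring 2.31 Å at the saddle point and C4-C8 at 1.35 Å at the transition state. The closed ring has C8-C3 of length 1.52 Å at the product end of the path and C4-C8 at 1.49 Å at the product end of the path.

What remains is the energy of the step: the zero is the reactant-side minimum, with gas-phase free energy (298 K and 1 atm, Grimme's treatment of low modes). The neural network potential OrbMol v2 gave both geometries and energies. The climb comes out as a 3.9 kcal/mol barrier. The step as a whole has a reaction energy of -32.6 kcal/mol, between the two end minima. The barrier rests on a single starting conformer. The potential was fitted to ωB97M-V in def2-TZVPD.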